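We begin with the ring of six atoms in which the bonds change at the saddle point, and we write the reaction beside it on the board: `[H]/[N:9]=[CH:8]\N.C=N[CH:6]([NH2:5])[CH2:2]C>>[H]/[N:5]=[CH:6]/N=C.C[CH2:2][CH:8](N)[NH2:9]`. Going round that ring, we pass C2, C8, N9, H5, N5 and C6.

Let us read the two molecules on the left. In one, C8 carries an amino group and a double bond to N9. In the other, C6 carries the amino nitrogen N5, the methylene carbon C2 with its methyl group, and a second nitrogen, which is double-bonded to a methylene carbon.

Now the right-hand side. C8-C2 forms and N9-H5 forms, while C2-C6 breaks and H5-N5 breaks. C6-N5 rises to a double bond, and C8-N9 drops to a single bond. Carbon C2 passes from C6 to C8, and H5 passes from N5 to N9, in the same step.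

We locate the saddle point and the minima on both sides at B3LYP-D3(BJ)/def2-SVP. Every other level we write up here is a single point on those geometries. Two questions stand open. How high does this saddle point lie, and how far apart do the levels place it? We also ask what each level gives for the whole reaction.

Before any energy goes on the board, we fix our convention: unless something else is named, an energy here is an electronic energy at B3LYP-D3(BJ)/def2-SVP in the gas phase, and a barrier is counted from the separated molecules. For the saddle point, we start from a 62.2 kcal/mol barrier in electronic energy above the separated molecules at B3LYP-D3(BJ)/def2-SVP in the gas phase. Our next single point gives a 74.6 kcal/mol barrier in electronic energy above the separated molecules at M06-2X/def2-TZVP//B3LYP-D3(BJ)/def2-SVP in the gas phase. The remaining single point brings us to a 76.4 kcal/mol barrier in electronic energy above the separated molecules at ωB97M-V/def2-TZVP//B3LYP-D3(BJ)/def2-SVP in the gas phase.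

Now we look across to the two products, each relaxed on its own. The calculation has a reaction energy in electronic energy between the separate, relaxed molecules of the two sides at B3LYP-D3(BJ)/def2-SVP in the gas phase that comes to 8.3 kcal/mol. Beside it we write a reaction energy in electronic energy between the separate, relaxed molecules of the two sides at M06-2X/def2-TZVP//B3LYP-D3(BJ)/def2-SVP in the gas phase that comes to 7.4 kcal/mol. Under that goes a reaction energy in electronic energy between the separate, relaxed molecules of the two sides at ωB97M-V/def2-TZVP//B3LYP-D3(BJ)/def2-SVP in the gas phase that comes to 7.3 kcal/mol.

We return to the saddle point and set each single-point barrier against the barrier on the geometry's own level, keeping the same order. In electronic energy in the gas phase, the change from B3LYP-D3(BJ)/def2-SVP to M06-2X/def2-TZVP//B3LYP-D3(BJ)/def2-SVP raises the barrier, counted from the separated molecules, by 12.4 kcal/mol. For the remaining level on our board, in electronic energy in the gas phase, the change from B3LYP-D3(BJ)/def2-SVP to ωB97M-V/def2-TZVP//B3LYP-D3(BJ)/def2-SVP raises the barrier, counted from the separated molecules, by 14.2 kcal/mol.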